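On seeing `C/[N+:2]([CH2-:3])=[CH:5]/[C:8](C)=O.C[C:1](C(F)(F)F)=[CH2:6]>>C[N:2]1[CH2:3][CH2:6][C@:1](C)(C(F)(F)F)[C@@H:5]1[C:8](C)=O` the forecaster thought that the two new bonds would form very unevenly. The step drawn here, read from left to right, is a 1,3-dipolar cycloaddition of an azomethine ylide to an alkene. Partner A is `[CH2-:3]/[N+:2](C)=[CH:5]\[C:8](C)=O`, which bears N2, C3, C5 and C8, and partner B is `[CH2:6]=[C:1](C)C(F)(F)F`, which bears C1 and C6. The product `C[C:8](=O)[C@@H:5]1[N:2](C)[CH2:3][CH2:6][C@:1]1(C)C(F)(F)F` holds a five-membered ring with one nitrogen atom. As drawn, C5-C1 and C3-C6 are the two new bonds, and the C1-C6 double bond of the alkene drops to a single bond, as does the N2-C5 double bond of the ylide. N2 carries a methyl group and stands between C3 and C5 in the ring, with C6 joined to C3 and C1 joined to C5. C5 carries the acetyl group, C1 carries a methyl and a trifluoromethyl group, and C6 is a methylene carbon.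

The forecaster reasoned that C3 should be the more nucleophilic end of the dipole. It argued that C6 should meet it readily as an unsubstituted methylene, so that this pair would stand close at the saddle point. C5 was expected to have the harder task, since it would have to reach a carbon on its way to becoming quaternary. The forecaster expected a poorer orbital match there, and it expected that distance to stay long. The forecaster reasoned that the acetyl group would delocalize charge on the dipole and raise the barrier slightly. It reasoned that the trifluoromethyl group would lower the acceptor orbital of the alkene. The forecaster concluded that an intrinsically reactive ylide and an activated alkene should ease the climb to the saddle point. The forecaster expected an early transition state, with both forming bonds still beyond normal bonding length.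

The calculation locates a saddle point with a single imaginary frequency of 332i cm-1. Along the path the bonds change in one stage. C5-C1 makes up 26% of the stretching of the two forming bonds in the imaginary mode, and C3-C6 makes up 74% of the stretching of the two forming bonds in the imaginary mode.

Geometry comes next: how far apart are the reacting carbons at the saddle point? The optimised structure shows a C3-C6 distance of 2.19 Å at the transition state. The forecast of 2.18 Å for C3-C6 turned out 0.01 Å too short, which counts as a hit. At the other terminus the structure has a C5-C1 distance of 2.62 Å. The forecast of 2.52 Å for C5-C1 turned out 0.10 Å too short, which counts as a hit. The finished ring has a C5-C1 distance of 1.60 Å at the product end of the path and a C3-C6 distance of 1.54 Å.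

Distances alone leave open how much bonding is present at the saddle point. For that question, bond orders are Wiberg bond orders in the IAO basis and charges are IAO charges, at B3LYP-D3(BJ)/def2-SVP. The forming bonds carry a bond order of 0.21 for C5-C1 at the transition state and a bond order of 0.38 for C3-C6. Within the partners the same structure has a bond order of 1.54 for C1-C6, a bond order of 1.14 for C5-C8 and a bond order of 1.34 for C3-N2. C5-C1 stands at 22% of its change in bond order, and C3-C6 stands at 37% of its change in bond order. On average the two forming bonds stand at 30% of their change in bond order. On the position of the saddle point along the path, the blind forecast that the transition state would be early holds: the saddle point is early.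

Which way does charge go between the two molecules? At the saddle point, partner A has given up 0.13 e of charge at the transition state, and partner B has taken up 0.13 e of charge at the transition state. The separate molecules place the HOMO of partner A at -5.2 eV at B3LYP-D3(BJ)/def2-SVP and the LUMO of partner B at -0.6 eV at B3LYP-D3(BJ)/def2-SVP. The gap from the HOMO of partner A to the LUMO of partner B at B3LYP-D3(BJ)/def2-SVP, 4.6 eV, is smaller than the gap from the HOMO of partner B to the LUMO of partner A at B3LYP-D3(BJ)/def2-SVP, 6.6 eV.

What remains is the energy of the step. For all that comes now, unless something else is named, barriers are counted from the separated molecules and given in electronic energy, in the gas phase, at ωB97M-V/def2-TZVP//B3LYP-D3(BJ)/def2-SVP. Bending each molecule into its saddle-point shape has a price: the electronic distortion energy of partner A at B3LYP-D3(BJ)/def2-SVP in the gas phase, 10.7 kcal/mol, and that of partner B, 10.1 kcal/mol, are about the same. Against that price stands an electronic interaction energy of -19.2 kcal/mol between the two distorted partners at the transition state at B3LYP-D3(BJ)/def2-SVP in the gas phase. The step as a whole carries a reaction energy of -55.2 kcal/mol between the separate, relaxed molecules of the two sides, in electronic energy at ωB97M-V/def2-TZVP//B3LYP-D3(BJ)/def2-SVP in the gas phase.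

How high is the climb itself? The calculation gives a 7.2 kcal/mol barrier above the separated molecules, in electronic energy at ωB97M-V/def2-TZVP//B3LYP-D3(BJ)/def2-SVP in the gas phase. The blind forecast of 13.0 kcal/mol for the barrier in electronic energy above the separated molecules at ωB97M-V/def2-TZVP//B3LYP-D3(BJ)/def2-SVP in the gas phase turned out 5.8 kcal/mol too high.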